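`CO[C:3]1=[N:4][C@H:8](C2OCCO2)[CH2:9]1>>CO[C:3](/[N:4]=[CH:8]/C1OCCO1)=[CH2:9]`

`CO[C:3]1=[N:4][C@H:8](c2ccc(Cl)cc2)[CH2:9]1>>CO[C:3](/[N:4]=[CH:8]/c1ccc(Cl)cc1)=[CH2:9]`

Read from left to right, both reactions drawn here are of one class: each is a four-electron ring opening of a 1-azetine.

Both the 1,3-dioxolan-2-yl member and the 4-chlorophenyl member start from the same four-membered ring of one nitrogen and three carbons. Going round it, C3 carries a methoxy group and a double bond to N4, N4 is joined to C8, C8 to the methylene carbon C9, and C9 back to C3. In both reactions C9-C8 breaks and the ring opens. C3-N4 drops to a single bond, C9-C3 rises to a double bond, and N4-C8 rises to a double bond. The one group that is changed sits on C8, an atom that loses a bond, and C8 also holds one hydrogen. In the 1,3-dioxolan-2-yl member that group is a five-membered ring with two oxygens, attached to C8 through the carbon between those oxygens. In the 4-chlorophenyl member it is a benzene ring with a chlorine opposite the point of attachment to C8. Each product is an open chain with its methylene end C9 on C3, which keeps the methoxy group, then N4 and then C8, which keeps its hydrogen and the changed group.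

A gap is called only where it is larger than 1.0 kcal/mol; one set of geometries, from the gas phase, serves both media; electronic energy and the level B3LYP-D3(BJ)/def2-SVP apply to every barrier here; for either member a barrier is the height above the reactant at its lowest located minimum.

In the gas phase the barrier is 38.1 kcal/mol for the 1,3-dioxolan-2-yl member and 28.4 kcal/mol for the 4-chlorophenyl member; the 4-chlorophenyl member's is the lower by 9.7 kcal/mol.

The 1,3-dioxolan-2-yl member's barrier stands at 38.0 kcal/mol and the 4-chlorophenyl member's at 28.8 kcal/mol in a conductor-like polarizable continuum model of toluene, a gap of 9.2 kcal/mol with the 4-chlorophenyl member as the lower.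

Between the gas phase and the conductor-like model of toluene the two barriers move by -0.1 kcal/mol (the 1,3-dioxolan-2-yl member) and +0.4 kcal/mol (the 4-chlorophenyl member); the 4-chlorophenyl member's barrier less the 1,3-dioxolan-2-yl member's makes a gap of -9.7 kcal/mol before the change and of -9.2 kcal/mol after, a move of 0.5 kcal/mol.

Across 399 counted pairs of 336 reactions in this class, by size, the median move is 0.2 kcal/mol for a barrier and 0.2 kcal/mol for a gap, and eight gaps of ten move by 0.5 kcal/mol or less; where the gap is called in the gas phase, in 266 pairs, the order holds in the conductor-like model of toluene in 256, turns in none and is too close to call in 10; this pair is among those counted.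

Turning to a further pair of the class, the gap in the gas phase carries over to the conductor-like model of toluene as it is, within 0.5 kcal/mol in eight cases of ten; the barriers themselves move no further in this class: 0.2 kcal/mol in the median against 0.2 kcal/mol; how true the continuum model is lies outside these numbers.

This pair's own move of the gap, 0.5 kcal/mol, lies within the 0.5 kcal/mol that covers eight cases of ten; the 4-chlorophenyl member has the lower barrier in the gas phase and in the conductor-like model of toluene alike: the order holds.

How often such an estimate holds was counted on some computed cases of the class; for further cases it may hold less often.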